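`C1COC([C:2]#[N+:6][S-:7])O1.CC(C)(C)[C:3]#[CH:8]`

Two bonds to make and none to break outright: C2-C3 and S7-C8 are the new ones in `C1COC([C:2]#[N+:6][S-:7])O1.CC(C)(C)[C:3]#[CH:8]>>CC(C)(C)[c:3]1[c:2](C2OCCO2)[n:6][s:7][cH:8]1`. As drawn, from left to right, this step is a 1,3-dipolar cycloaddition of a nitrile sulfide to an alkyne. Note to self, start with the left-hand side. The nitrile sulfide is `C1COC([C:2]#[N+:6][S-:7])O1`, a three-atom chain of C2, N6 and S7. C2 and N6 are joined by a triple bond, N6 carries a formal plus charge and S7 a formal minus charge. S7 is the open end of the chain, with nothing on it apart from N6. At the other end, C2 carries the one substituent of this molecule: a saturated five-membered ring with two oxygen atoms, attached through the ring carbon that stands between those two oxygens. That ring is a spectator in this step, and none of its bonds is on my list of changes. The alkyne is `CC(C)(C)[C:3]#[CH:8]`, a terminal one. C3 and C8 are joined by a triple bond, C3 carries a tert-butyl group and C8 carries a single hydrogen. Now the pairing as drawn: C2 bonds to C3, the alkyne carbon with the tert-butyl group, and S7 bonds to C8, the alkyne carbon with the hydrogen. C2-N6 and C3-C8 both survive as links between the same atoms, each losing its triple bond as drawn. What is new in `CC(C)(C)[c:3]1[c:2](C2OCCO2)[n:6][s:7][cH:8]1` is a five-membered isothiazole ring with no formal charges, in which C2 keeps the oxygen-bearing ring, C3 keeps the tert-butyl group right next to it, and C8 keeps its hydrogen and now holds the sulfur. Both barriers are electronic energies in the gas phase, counted from the separated molecules, on geometries from B3LYP-D3(BJ)/def2-SVP. This step's barrier reads 8.3 kcal/mol at B3LYP-D3(BJ)/def2-SVP and 11.3 kcal/mol at B3LYP-D3(BJ)/def2-TZVP, a move by +3.0 kcal/mol. The class's own record, 298 steps computed alike: a median move of +2.4 kcal/mol, eight of ten from +1.8 kcal/mol to +3.4 kcal/mol: this step lies inside that span. For a next step of this class computed alike: add the class's median to the barrier at B3LYP-D3(BJ)/def2-SVP and allow for 1.0 kcal/mol: so near the sum came to the barrier at B3LYP-D3(BJ)/def2-TZVP in eight of ten or more of these steps. For this step too the sum came within the allowance: 10.7 kcal/mol, 0.6 kcal/mol from its barrier at B3LYP-D3(BJ)/def2-TZVP.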